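`O=c1o[cH:4][cH:3][c:1](-c2ccccc2)[cH:7]1.CO[C:6]#[CH:8]>>CO[C:6]1=[CH:8][C@@H:4]2OC(=O)[C@H:7]1[C:1](c1ccccc1)=[CH:3]2`

`O=c1o[cH:4][cH:3][c:1](C(F)(F)F)[cH:7]1.CO[C:6]#[CH:8]>>CO[C:6]1=[CH:8][C@@H:4]2OC(=O)[C@H:7]1[C:1](C(F)(F)F)=[CH:3]2`

The pair shown is made of two reactions of a single class: from left to right as drawn, a Diels-Alder reaction of a 2-pyrone with an alkyne each time.

The phenyl member and the trifluoromethyl member share their alkyne, which carries a methoxy group on C6 and a hydrogen on C8. On the left-hand side of each reaction this alkyne stands beside a six-membered ring of five carbons and one oxygen, with a carbonyl group next to that oxygen. In the ring, C4 is bonded to the ring oxygen and C7 to the carbonyl carbon, and C3 and C1 link these two atoms. The right-hand side of each reaction is one bicyclic molecule with C4 and C7 as its bridgeheads. Three bridges of two atoms each join them: the oxygen with the carbonyl carbon, C3 with C1, and C8 with C6. Two bonds form, C7-C6 and C4-C8. No bond is gone outright. C6-C8 drops to a double bond, C7-C1 drops to a single bond, C3-C4 drops to a single bond, and C1-C3 rises to a double bond. The changed group is the one on C1: a phenyl group in the phenyl member, a trifluoromethyl group in the trifluoromethyl member. On the left-hand side, C1 lies next to C7, one end of a new bond, and two bonds away from C4, an end of the other. On the right-hand side, the group stands on C1, at one end of the C1-C3 double bond and next to the bridgehead C7.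

The reaction energies compared are electronic ones, from the single level B3LYP-D3(BJ)/def2-SVP; reactants and products keep their gas-phase structures, and the solvent model is applied to these in a single-point calculation; two reaction energies within 1.0 kcal/mol of each other are too close to call; otherwise the more negative one is named as the lower; for both members the reaction energy is taken between the separate, relaxed molecules of the two sides, right-hand side less left-hand side.

The phenyl member has a reaction energy of -48.7 kcal/mol in the gas phase, the trifluoromethyl member one of -50.1 kcal/mol: a difference of 1.4 kcal/mol, and the trifluoromethyl member lies lower.

For the reaction energy in a conductor-like polarizable continuum model of acetonitrile the calculation returns -46.3 kcal/mol for the phenyl member and -48.6 kcal/mol for the trifluoromethyl member, so that the trifluoromethyl member lies 2.3 kcal/mol lower.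

On paper, the trifluoromethyl member's reaction forwards and the phenyl member's backwards add up to an exchange, whose energy is the trifluoromethyl member's reaction energy less the phenyl member's.

As the medium changes, the phenyl member's reaction energy shifts by +2.4 kcal/mol, the trifluoromethyl member's by +1.5 kcal/mol: the difference goes from -1.4 kcal/mol to -2.3 kcal/mol, a change of 0.9 kcal/mol.

From 315 reactions of this class 533 pairs were formed and counted: a reaction energy shifts by 2.0 kcal/mol in the median, a difference by 0.5 kcal/mol (sizes only); eight in ten differences change by 0.9 kcal/mol at most; a lower member can be named in the gas phase in 414 pairs: in the conductor-like model of acetonitrile the same member is lower in 383, the other in none, and the call is too close in 31; this pair is part of that count.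

In the case of one more pair from this class, take the difference as it stands in the gas phase and use that value in the conductor-like model of acetonitrile: eight pairs out of ten stay within 0.9 kcal/mol; the ranking is kept in 383 of 414 ranked pairs; single reaction energies are shifted at least twice as much, 2.0 kcal/mol against 0.5 kcal/mol in the median; the counts compare one setting with the other and give no verdict on the continuum model.

This pair: a change of 0.9 kcal/mol in the difference, within the 0.9 kcal/mol that covers eight pairs in ten; the trifluoromethyl member stays the lower member, in the gas phase and in the conductor-like model of acetonitrile.

How often such an estimate holds was counted on some computed cases of the class; for further cases it may hold less often.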